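`Cc1c[c:9](c(c2c1C(/C(O2)=C\c1ccco1)=O)CN1CCCC1)[O-:4].[CH3:5][Cl:7]`

A: O4-C5 and C5-Cl7 are the two bonds to watch in this step: `Cc1c[c:9](c(c2c1C(/C(O2)=C\c1ccco1)=O)CN1CCCC1)[O-:4].[CH3:5][Cl:7]>>C1(/C(Oc2c([c:9]([O:4][CH3:5])cc(c12)C)CN1CCCC1)=C\c1occc1)=O.[Cl-:7]`. O4-C5 forms; C5-Cl7 breaks.

B: What sits on the reacting atoms?

A: O4 carries the formal negative charge and is bonded to the ring carbon C9. C5 is a methyl carbon with three hydrogens and Cl7 as its neighbours.

B: And next to C9?

A: One neighbour of C9 is a ring carbon with a hydrogen; the other bears a methylene group joined to a ring nitrogen. That nitrogen closes a saturated ring of five atoms. The six-membered carbon ring is also fused to a five-membered ring that holds a ketone and an oxygen.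

B: The charge sits on the substrate, and the chloromethane is neutral as drawn. What kind of step is this, then?

A: In kind, the step is an SN2 attack on an alkyl halide by an aryloxide.

B: Then the open questions. How do O4, C5 and Cl7 line up at the saddle point, how long are the two bonds there, and which partner gives up electrons?

A: Take the lengths on the two sides. The reactant side has a C5-Cl7 separation of 1.81 Å at the reactant end of the path, and the product side has an O4-C5 separation of 1.44 Å at the path's end.

B: And between those two pictures?

A: The optimised saddle point has 1.89 Å for O4-C5 and 2.37 Å for C5-Cl7 at the saddle, with O4-C5-Cl7 at 178° at the saddle.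

B: One word on terms: GFN2-xTB gave the Wiberg bond orders and the charges. What are the bond orders of those two bonds at the saddle point?

A: The computation shows O4-C5 with a bond order of 0.47 at the saddle and C5-Cl7 with a bond order of 0.38.

B: O4 is bonded to C9 in the reactant and in the product. What is the bond order of C9-O4 at the saddle point?

A: The same structure carries C9-O4 with a bond order of 1.34 at the saddle.

B: Which partner gives up electrons?

A: The substrate has given up charge at the saddle point, and the chloromethane has taken up charge at the transition state.

B: What is the barrier?

A: OrbMol v2 (a neural network potential) supplied both geometries and energies. For this step, energies are gas-phase electronic energy, counted from the complex of the two partners, except where stated. In the calculation this step has a barrier that comes to 21.0 kcal/mol. One initial conformer lies behind the barrier. The potential imitates ωB97M-V in def2-TZVPD.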